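`C[C:4](N)=[O:5].C=[CH:1][CH:9](C)[NH2:7]`

Two molecules are drawn, with a methyl group and an amino group on the carbonyl carbon C4 of the one and a methyl group, a vinyl group and an amino group on C9 of the other: `C[C:4](N)=[O:5].C=[CH:1][CH:9](C)[NH2:7]>>[H]/[N:7]=[CH:9]/C.C=[CH:1][C:4](C)(N)[OH:5]`. This step is classed by the bonds that change in it: a carbon-carbon bond forms, a hydrogen-oxygen bond forms, a carbon-carbon bond breaks, a hydrogen-nitrogen bond breaks, a carbon-nitrogen single bond becomes a double bond and a carbon-oxygen double bond becomes a single bond; the other members are steps that start from two molecules, taken from a public data set and computed anew, that share this pattern. In the steps of one class the same bonds change and the same ones share an atom; the members have at most 10 non-hydrogen atoms. The amide `C[C:4](N)=[O:5]` is acetamide: C4 carries O5 by a double bond and has no hydrogen. The amine `C=[CH:1][CH:9](C)[NH2:7]` has its nitrogen on a secondary carbon: C9 bears one hydrogen beside its methyl group, and N7 bears two hydrogens, one of which is H7. C1, the inner carbon of the vinyl group, bears one hydrogen and is joined by a double bond to a methylene end. C1-C4 forms between the vinyl carbon and the amide carbon, and C9-C1 breaks, which detaches the vinyl group from C9. N7-H7 breaks and H7-O5 forms, which passes H7 from nitrogen to oxygen. C9-N7 rises to a double bond and C4-O5 drops to a single bond. At the saddle point the reacting atoms C1, C4, O5, H7, N7 and C9 form a ring of six atoms. In `C=[CH:1][C:4](C)(N)[OH:5]`, C4 bears four groups: vinyl, methyl, amino and hydroxyl. In the imine `[H]/[N:7]=[CH:9]/C`, C9 bears a methyl group and a hydrogen, and N7 bears one hydrogen. Both barriers count from the separated molecules, at B3LYP-D3(BJ)/def2-SVP, with geometries and harmonic frequencies of that level, as ideal gases at 298.15 K and 1 atm each; in this class two molecules meet at the saddle point. The Gibbs free energy of activation is the electronic barrier plus the changes in zero-point energy and thermal enthalpy, plus the entropy term, which is minus the temperature times the change in entropy. A correction of +12.8 kcal/mol leads from this step's barrier of 64.5 kcal/mol in electronic energy to 77.3 kcal/mol in free energy. Two molecules become one unit at the saddle point, so free motion turns into vibration: the entropy term alone comes to +15.2 kcal/mol. 92 steps of the class are counted: their median correction is +11.3 kcal/mol, and four of five run from +9.6 kcal/mol to +12.6 kcal/mol; this step's correction lies over that range. With only the electronic barrier of a further step in hand: add 11.3 kcal/mol, keep 1.7 kcal/mol as margin; at least four of five counted steps lay inside. Here: 64.5 kcal/mol plus 11.3 kcal/mol makes 75.8 kcal/mol, against 77.3 kcal/mol computed: 1.5 kcal/mol apart, inside the margin; the margin is the longer of that range's two sides from the median, so a step beyond the end nearer the median can still lie inside it. B3LYP-D3(BJ)/def2-SVP puts this step's electronic barrier too low: on the same geometries ωB97M-V/def2-TZVP gives 74.9 kcal/mol.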